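Two molecules, and I start with what sits on the reacting atoms. In `C[CH:4]=[N+:9]=[N-:7]` the end carbon C4 carries a methyl group and a hydrogen. It is double-bonded to N9, which bears the positive formal charge, and the terminal N7 bears the negative one. In `CCN=[C:3]=[S:8]` the central carbon C3 stands between S8 and a nitrogen that carries an ethyl group. The whole change as drawn is `C[CH:4]=[N+:9]=[N-:7].CCN=[C:3]=[S:8]>>CC/N=[C:3]1/[C@@H:4](C)[N:9]=[N:7][S:8]1`. The step drawn here, read from left to right, is a 1,3-dipolar cycloaddition of a diazo compound to an isothiocyanate.

Now I read the product. It holds a five-membered ring. The members of that ring are C3, C4, N9, N7 and S8. C3 keeps its double bond to the ethyl-bearing nitrogen, outside the ring. C4 still carries its methyl group and hydrogen, and it is a stereocentre in the product. Two bonds form: C4-C3 and N7-S8. C4-N9 drops to a single bond. C3-S8 drops to a single bond too.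

One saddle point joins these two ends. How high is it? And which number do I call its barrier, once I go beyond the bare electronic energy?

I fix the setting, unless another is named: electronic energy, ωB97M-V/def2-TZVP//B3LYP-D3(BJ)/def2-SVP, the gas phase, with a barrier measured from the complex of the two partners. For the bare electronic energy I take a 16.6 kcal/mol barrier above the complex of the two partners, in electronic energy at ωB97M-V/def2-TZVP//B3LYP-D3(BJ)/def2-SVP in the gas phase. Zero-point energy comes next, and with it the step has a 17.0 kcal/mol barrier above the complex of the two partners, in electronic energy with zero-point energy at ωB97M-V/def2-TZVP//B3LYP-D3(BJ)/def2-SVP in the gas phase.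

The enthalpy of activation is the heat taken up at constant pressure on going from the complex to the saddle point. For this step I write down a 15.8 kcal/mol barrier above the complex of the two partners, in enthalpy at ωB97M-V/def2-TZVP//B3LYP-D3(BJ)/def2-SVP in the gas phase.

Free energy is the next kind. With the harmonic treatment the saddle point carries a 19.6 kcal/mol barrier above the complex of the two partners, in free energy (harmonic, 1 atm) at ωB97M-V/def2-TZVP//B3LYP-D3(BJ)/def2-SVP in the gas phase. I switch the standard state and note a 19.6 kcal/mol barrier above the complex of the two partners, in free energy (harmonic, 1 M) at ωB97M-V/def2-TZVP//B3LYP-D3(BJ)/def2-SVP in the gas phase. Then I turn to the treatment of the low modes, and I take an 18.7 kcal/mol barrier above the complex of the two partners, in free energy (low modes after Grimme, 1 atm) at ωB97M-V/def2-TZVP//B3LYP-D3(BJ)/def2-SVP in the gas phase. I switch the standard state once again and note an 18.7 kcal/mol barrier above the complex of the two partners, in free energy (low modes after Grimme, 1 M) at ωB97M-V/def2-TZVP//B3LYP-D3(BJ)/def2-SVP in the gas phase.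

Now I go to the end of the path. The step has a reaction energy of -15.7 kcal/mol between the minima at the two ends of the path, in electronic energy at ωB97M-V/def2-TZVP//B3LYP-D3(BJ)/def2-SVP in the gas phase. The step also has a reaction energy of -7.7 kcal/mol between the minima at the two ends of the path, in electronic energy at B3LYP-D3(BJ)/def2-SVP in the gas phase.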